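A: Start with `N#CCC(N)=O` as drawn, labelled `N#C[CH2:3][C:8](=[O:4])[NH2:7]`. C3 is a methylene carbon carrying the cyano group on one side and the amide carbon C8 on the other. C8 bears the carbonyl oxygen O4 and the amino nitrogen N7.

B: And the products?

A: A hydrogen molecule, `[H][H]`, and `[H]/[N:7]=[C:8]1\[O:4][C@H:3]1C#N`, a three-membered ring of C3, C8 and O4 with N7 now outside the ring as an imine nitrogen. The cyano group stays on C3.

B: So four bonds are rewritten. C3-H3 breaks, N7-H7 breaks, H7-H3 forms, and O4-C3 forms to close the ring.

A: Yes, and in the drawing C8-O4 drops to a single bond while N7-C8 rises to a double bond. The reacting atoms H3, C3, C8, N7 and H7, with O4 alongside, form a ring of six atoms at the transition state.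

B: What would one expect from the structures alone?

A: A forecaster who saw no numbers reasoned that losing two bonds to hydrogen in one event would demand a heavily distorted arrangement. It thought the small-ring product and the loss of amide stabilisation should make the step costly, so it expected a very high barrier and a late transition state.

B: And the sequence?

A: The forecaster judged the bond from nitrogen to hydrogen to be the more polar and, mistakenly, the weaker one (an amide N-H is stronger than a C-H flanked by cyano and carbonyl groups), so it expected the N-H bond to stretch at the outset. It expected the oxygen to close onto carbon only once the hydrogens were essentially released. The forecaster concluded that the path should pass one transition state but run in two recognisable stages, hydrogen loss and then ring closure.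

B: Conventions, then the path.

A: For energies: unless something else is named, an energy here is an electronic energy at B3LYP-D3(BJ)/def2-SVP in the gas phase, and a barrier is counted from the minimum at the reactant end of the path. For the bonds: by bond order is meant the Wiberg bond order in the IAO basis, by charge the IAO charge.

B: Where does the top of the path lie, and where do the two hydrogens and the oxygen stand there?

A: The calculation gives the summit as follows: at 36% of the stretch of the path in which the bonds change the electronic energy at B3LYP-D3(BJ)/def2-SVP in the gas phase is 114.3 kcal/mol above the minimum at the reactant end of the path, with H7-H3 at 0.89 Å (bond order 0.62), O4-C3 at 2.03 Å (0.39), C3-H3 at 1.83 Å (0.22), N7-H7 at 1.60 Å (0.24).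

B: How high is that as a barrier, and what does the second level make of it?

A: The calculation gives a barrier of 114.3 kcal/mol in electronic energy above the minimum at the reactant end of the path at B3LYP-D3(BJ)/def2-SVP in the gas phase. On the same geometries it gives a barrier of 122.6 kcal/mol in electronic energy above the minimum at the reactant end of the path at ωB97M-V/def2-TZVP//B3LYP-D3(BJ)/def2-SVP in the gas phase.

B: Against the forecast height?

A: On the height, the blind forecast of 92.0 kcal/mol for the barrier in electronic energy above the minimum at the reactant end of the path at B3LYP-D3(BJ)/def2-SVP in the gas phase came out 22.3 kcal/mol too low.

B: And the position of the summit?

A: On that question, the blind forecast that the transition state would be late holds: judged by how far the bond changes have come, the transition state is late.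

B: Now the ring closure relative to the hydrogens. What does the calculation say at the summit?

A: There, at the transition state, C3-H3 and N7-H7 are about equally far along, and at the transition state, O4-C3 is less advanced than N7-H7.

B: And over the whole path?

A: On the sequence, the blind forecast that N7-H7 would change before O4-C3 along the path holds: along the path O4-C3 lags behind N7-H7. For the carbon side as well, along the path O4-C3 lags behind C3-H3.

B: Does that amount to separate stages?

A: On the shape of the path, the blind forecast that the path would run in two stages does not hold: along the path the bonds change in one stage.

B: Then look at the product end. What remains to check is the hydrogen molecule and the distance from oxygen to carbon in the closing ring.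

A: Near the end of the stretch the calculation gives this state of the molecule: at 98% of the stretch of the path in which the bonds change the electronic energy at B3LYP-D3(BJ)/def2-SVP in the gas phase is 93.8 kcal/mol above the minimum at the reactant end of the path, with H7-H3 at 0.76 Å (bond order 0.96), O4-C3 at 1.76 Å (0.74), C3-H3 at 2.56 Å (0.01), N7-H7 at 2.18 Å (0.03).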